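Let us start with what we can read off the board. The reaction as drawn is `N#CC[N:9]=[N+:5]=[N-:2].C[Si](C)(C)OC[C:8]#[CH:3]>>C[Si](C)(C)OC[c:8]1[n:9](CC#N)[n:5][n:2][cH:3]1`. N9 carries a methylene, and that methylene bears the cyano group. C8 carries a methylene joined through oxygen to a trimethylsilyl group, and C3 carries only its hydrogen. Two bonds form, N9-C8 and N2-C3.

As drawn, from left to right, this step is a 1,3-dipolar cycloaddition of an azide to an alkyne.

What can we say before any energy goes up? The forecaster judged the azide to be mildly electron-poor and the alkyne to be near neutral. It reasoned that the frontier orbitals would match unremarkably, so the barrier should be an ordinary one for an uncatalysed azide and alkyne. The forecaster reasoned that two new bonds would replace one pi bond of the triple bond and one of the azide, and that the step should release a great deal of energy.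

The level is ωB97M-V/def2-TZVP//B3LYP-D3(BJ)/def2-SVP in the gas phase, the energies are given in electronic energy and a barrier is counted from the separated molecules, unless something else is named. Our starting entry is a barrier that comes to 13.2 kcal/mol above the separated molecules, in electronic energy at ωB97M-V/def2-TZVP//B3LYP-D3(BJ)/def2-SVP in the gas phase. The blind forecast of 25.0 kcal/mol for the barrier in electronic energy above the separated molecules at ωB97M-V/def2-TZVP//B3LYP-D3(BJ)/def2-SVP in the gas phase turned out 11.8 kcal/mol too high.

We keep the same saddle point and change the kind of energy. Next on the board comes a barrier that comes to 14.3 kcal/mol above the separated molecules, in electronic energy with zero-point energy at ωB97M-V/def2-TZVP//B3LYP-D3(BJ)/def2-SVP in the gas phase. Then we write a barrier that comes to 13.7 kcal/mol above the separated molecules, in enthalpy at ωB97M-V/def2-TZVP//B3LYP-D3(BJ)/def2-SVP in the gas phase. After that stands a barrier that comes to 28.6 kcal/mol above the separated molecules, in free energy (harmonic, 1 atm) at ωB97M-V/def2-TZVP//B3LYP-D3(BJ)/def2-SVP in the gas phase.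

The treatment of low modes after Grimme gives each vibration an entropy between that of a harmonic oscillator and that of a free rotor, the softer the vibration, the closer to the rotor, while zero-point energy and enthalpy stay harmonic. With that treatment we have a barrier that comes to 28.8 kcal/mol above the separated molecules, in free energy (low modes after Grimme, 1 atm) at ωB97M-V/def2-TZVP//B3LYP-D3(BJ)/def2-SVP in the gas phase. Change the standard state and we write a barrier that comes to 26.7 kcal/mol above the separated molecules, in free energy (harmonic, 1 M) at ωB97M-V/def2-TZVP//B3LYP-D3(BJ)/def2-SVP in the gas phase. Both changes at once give a barrier that comes to 26.9 kcal/mol above the separated molecules, in free energy (low modes after Grimme, 1 M) at ωB97M-V/def2-TZVP//B3LYP-D3(BJ)/def2-SVP in the gas phase.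

Now we hold the structures still and change the method. Keeping the structures of the saddle point and of the minima on both sides as B3LYP-D3(BJ)/def2-SVP gave them, the barrier in electronic energy above the separated molecules in the gas phase is 5.4 kcal/mol at B3LYP-D3(BJ)/def2-SVP, 10.2 kcal/mol at M06-2X/6-31G(d), 12.2 kcal/mol at ωB97X-D/6-311+G(d,p) and 13.2 kcal/mol at ωB97M-V/def2-TZVP. For the first comparison, with B3LYP-D3(BJ)/def2-SVP as the reference, M06-2X/6-31G(d)//B3LYP-D3(BJ)/def2-SVP gives a barrier, counted from the separated molecules, that is 4.8 kcal/mol higher, in electronic energy in the gas phase. For the second, with B3LYP-D3(BJ)/def2-SVP as the reference, ωB97X-D/6-311+G(d,p)//B3LYP-D3(BJ)/def2-SVP gives a barrier, counted from the separated molecules, that is 6.8 kcal/mol higher, in electronic energy in the gas phase.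

Last come the continuum media. At B3LYP-D3(BJ)/def2-SVP, in electronic energy, a conductor-like polarizable continuum model of acetonitrile in place of the gas phase raises the barrier, counted from the separated molecules, by 4.2 kcal/mol, and at B3LYP-D3(BJ)/def2-SVP, in electronic energy, the SMD (solvation model based on density) continuum model of acetonitrile in place of the gas phase raises the barrier, counted from the separated molecules, by 3.2 kcal/mol. Likewise, at B3LYP-D3(BJ)/def2-SVP, in electronic energy, a conductor-like polarizable continuum model of toluene in place of the gas phase raises the barrier, counted from the separated molecules, by 2.4 kcal/mol, and at B3LYP-D3(BJ)/def2-SVP, in electronic energy, the SMD (solvation model based on density) continuum model of toluene in place of the gas phase raises the barrier, counted from the separated molecules, by 1.1 kcal/mol.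

Where does the step lead? The path ends with a reaction energy of -70.6 kcal/mol between the minima at the two ends of the path, in electronic energy at ωB97M-V/def2-TZVP//B3LYP-D3(BJ)/def2-SVP in the gas phase. Beside it stands a reaction energy of -69.6 kcal/mol between the minima at the two ends of the path, in electronic energy at B3LYP-D3(BJ)/def2-SVP in the gas phase. The calculation also offers a reaction energy of -78.6 kcal/mol between the separate, relaxed molecules of the two sides, in electronic energy at ωB97M-V/def2-TZVP//B3LYP-D3(BJ)/def2-SVP in the gas phase. The blind forecast of -60.0 kcal/mol for the reaction energy in electronic energy between the separate, relaxed molecules of the two sides at ωB97M-V/def2-TZVP//B3LYP-D3(BJ)/def2-SVP in the gas phase turned out 18.6 kcal/mol too high.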